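`CN[CH:9]=[CH2:2].C[O:3][CH3:8]`

Student: How hard is it for a plain ether to add across a carbon-carbon double bond with nothing there to help it, and what does the transition state look like?

Tutor: Let us take it slowly, in the order somebody would meet it with only the structures in hand. The forecaster pictured the terminal alkene carbon C2 attacking the methyl carbon C8 of the ether in one motion. O3 would be pushed off C8 and would attach to the internal carbon C9 in that same motion.

Look at the drawings to see who is who. Partner A is `C[O:3][CH3:8]`, which bears O3 and C8, and partner B is `[CH2:2]=[CH:9]NC`, which bears C2 and C9. C9 carries the nitrogen, which bears a methyl group, and C2 is the methylene end of the double bond. O3 keeps its second methyl group throughout. C8-C2 and O3-C9 are the new bonds, C8-O3 breaks, C9-C2 drops to a single bond, and the reacting atoms form a ring of four atoms. In the product, C9 bears the nitrogen and O3, and C2 is a methylene between C9 and the new methyl carbon C8.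

Now back to the reasoning. The forecaster reasoned that C2 would be the nucleophilic end and that the nitrogen would lower the cost of positive character at C9. Against that, the forecaster argued that a simple methyl ether would make a poor electrophile. The leaving oxygen would carry only a methyl, and nothing would protonate or coordinate it. It reasoned that C8 would have to be displaced from the side of the departing oxygen. The forecaster thought that four atoms packed in one ring with all their bonds partial would cost energy too. From these costs the forecaster inferred a barrier height. At the saddle point the forecaster expected C8-O3 to be stretched but unsevered, and O3-C9 should be long. The forecaster judged that making and breaking would be about equally far along, so the transition state should be central.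

That is the forecast, so now we can turn to the calculation, one question at a time. Start with the bond that breaks. Against a C8-O3 distance of 1.40 Å at the reactant end of the path, the optimised saddle point has a C8-O3 distance of 2.05 Å at the transition state. The forecast of 1.95 Å for C8-O3 is 0.10 Å shorter than the calculated value and counts as a hit.

Now take the bond that oxygen is making. Against an O3-C9 distance of 1.44 Å at the product end of the path, the same structure has an O3-C9 distance of 2.32 Å at the transition state. The forecast of 2.02 Å for O3-C9 is 0.30 Å shorter than the calculated value. For the remaining bond, the structure has a C8-C2 distance of 2.19 Å, set beside a C8-C2 distance of 1.53 Å at the product end of the path.

Now to your main question, the height of the climb. One convention comes before any energy: the level is ωB97M-V/def2-TZVP//B3LYP-D3(BJ)/def2-SVP in the gas phase and the energies are given in electronic energy, unless something else is named; a barrier is counted from the separated molecules. Keeping the structures of the saddle point and of the minima on both sides as B3LYP-D3(BJ)/def2-SVP gave them, the barrier in electronic energy above the separated molecules in the gas phase is 74.7 kcal/mol at B3LYP-D3(BJ)/def2-SVP, 85.2 kcal/mol at M06-2X/def2-TZVP and 82.0 kcal/mol at ωB97M-V/def2-TZVP. The blind forecast of 45.0 kcal/mol for the barrier in electronic energy above the separated molecules at ωB97M-V/def2-TZVP//B3LYP-D3(BJ)/def2-SVP in the gas phase lies 37.0 kcal/mol under the calculated value.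

You may ask where that energy goes, so let us look at each molecule in turn. The ether demands 80.7 kcal/mol of electronic energy to distort partner A into its transition-state shape at B3LYP-D3(BJ)/def2-SVP in the gas phase. The other molecule, partner B, needs 6.5 kcal/mol of electronic energy to distort partner B into its transition-state shape at B3LYP-D3(BJ)/def2-SVP in the gas phase. Between the two stands an electronic interaction energy of -12.6 kcal/mol between the two distorted partners at the transition state at B3LYP-D3(BJ)/def2-SVP in the gas phase.

That leaves your second question, the look of the transition state, and for it we need one more convention: by bond order is meant the Wiberg bond order in the IAO basis, by charge the IAO charge, at B3LYP-D3(BJ)/def2-SVP. The charges on the two reacting atoms of the ether are a good place to begin. On the oxygen, the calculation sets a charge of -0.38 e on O3 at the reactant end of the path beside a charge of -0.57 e on O3 at the transition state. On the methyl carbon, it sets a charge of -0.17 e on C8 at the reactant end of the path beside a charge of -0.26 e on C8 at the transition state.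

Now the bonds themselves. The saddle point carries a C8-C2 bond order of 0.44, an O3-C9 bond order of 0.16 and a C8-O3 bond order of 0.45. The old double bond stands at a C9-C2 bond order of 1.43.

The motion through the saddle point is worth a look as well, and the structure has a single imaginary frequency of 632i cm-1. C8-C2 makes up 63% of the stretching of the three forming and breaking bonds in the imaginary mode. C8-O3 makes up 34% of the stretching of the three forming and breaking bonds in the imaginary mode. O3-C9 makes up 3% of the stretching of the three forming and breaking bonds in the imaginary mode.

Finally, measure each bond against its whole journey. C8-C2 has made 43% of its change in bond order at the transition state. C8-O3 has made 54% of its change in bond order. O3-C9 has made 17% of its change in bond order. Breaking is thus ahead of making, whereas the forecaster had expected the two to be about equally far along. The three forming and breaking bonds have made 38% of their change in bond order on average. The blind forecast that the transition state would be central does not hold: this is an early transition state.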